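I start from the drawing: `C[C:9]1=[C:5](C)[C@@H:1](Cc2ccccc2)[C:6]1=O>>C[C:9](/[C:5](C)=[CH:1]\Cc1ccccc1)=[C:6]=O`. The forecaster pictured one twisting motion of the four-membered ring at first sight.

As drawn, from left to right, this step is an electrocyclic ring opening of a cyclobutenone to a vinylketene.

I read the atoms myself before going on. The ring holds C9, C5, C1 and C6. C6 is the carbonyl carbon. C1 carries the benzyl group. C9 and C5 each carry a methyl group. One bond breaks, and that is C6-C1. C9-C5 drops to a single bond. C5-C1 rises to a double bond. C6-C9 rises to a double bond. With the oxygen on C6, that makes the ketene end of the product.

Now the height of the climb, as a forecaster sees it from the structures alone. The forecaster reasoned that opening the ring would repay part of the cost by the transition state. That repayment should ease the climb. The forecaster expected the new ketene to add to the cost. It thought the methylene of the benzyl group would keep the phenyl ring out of conjugation with the breaking bond. The forecaster assumed that C1 had no strong donor and that no accepting group was present. It concluded that the barrier should be that of a simply alkylated ring of this kind, somewhat above the plain cyclobutene case.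

I turn to the geometry. The forecaster expected the breaking bond to be stretched past a normal single bond at the saddle point. It expected the ring to be twisted by then. The forecaster reasoned that the reaction energy would be close to zero. It judged that the bond would stand about midway between bonded and broken. The forecaster concluded that the transition state would be central.

I commit to the numbers now. The level is ωB97M-V/def2-TZVP//B3LYP-D3(BJ)/def2-SVP in the gas phase and the energies are given in electronic energy, unless something else is named; a barrier is counted from the reactant at its lowest located minimum.

The calculation finds a barrier of 33.9 kcal/mol in electronic energy above the reactant at its lowest located minimum at ωB97M-V/def2-TZVP//B3LYP-D3(BJ)/def2-SVP in the gas phase.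

The blind forecast of 30.0 kcal/mol for the barrier in electronic energy above the reactant at its lowest located minimum at ωB97M-V/def2-TZVP//B3LYP-D3(BJ)/def2-SVP in the gas phase came out 3.9 kcal/mol too low.

Next comes the other end of the step, with a reaction energy in electronic energy between the separate, relaxed molecules of the two sides at ωB97M-V/def2-TZVP//B3LYP-D3(BJ)/def2-SVP in the gas phase that comes to 8.4 kcal/mol. At this level, the step is more uphill than the forecaster's guess of a reaction energy close to zero.

I go to the breaking bond. The optimised structures have C6-C1 measuring 1.56 Å at the reactant end of the path and C6-C1 measuring 2.15 Å at the transition state.

The forecast of 2.12 Å for C6-C1 came out 0.03 Å too short, which counts as a hit.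

Now the electrons. By bond order is meant the Wiberg bond order in the IAO basis, by charge the IAO charge, at B3LYP-D3(BJ)/def2-SVP. I look at both ends of the breaking bond. The reactant shows a charge of 0.37 e on C6 at the reactant end of the path and a charge of -0.16 e on C1. The saddle point shows a charge of 0.39 e on C6 at the transition state and a charge of -0.22 e on C1.

How far have the bonds come? The saddle point has C6-C1 with a bond order of 0.39. The three remaining ring bonds show C6-C9 with a bond order of 1.35, C5-C1 with a bond order of 1.34 and C9-C5 with a bond order of 1.32. C6-C1 stands at 60% of its change in bond order.

The blind forecast that the transition state would be central does not hold: the saddle point is late.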